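What barrier does each of six levels of theory give for the step `CC[C:9]#[N+:1][N-:6]C.CCC[C:2]#[N:4]>>CCC[c:2]1[n:6](C)[n:1][c:9](CC)[n:4]1`, on structures optimised at a single level?

The bonds change in a ring of five atoms at the saddle point: C9, N1, N6, C2 and N4. As drawn, from left to right, this step is a 1,3-dipolar cycloaddition of a nitrile imine to a nitrile. In `CC[C:9]#[N+:1][N-:6]C`, C9 carries the ethyl group and is bonded to N1, which is bonded to N6, and N6 carries the methyl group. The formal charges stand on N1, positive, and N6, negative. In `CCC[C:2]#[N:4]`, C2 carries the propyl group and is triple-bonded to N4. Two bonds must form, C9-N4 and N6-C2, and the product `CCCc1nc(CC)nn1C` is a ring of three nitrogens and two carbons.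

The saddle point and the minima on both sides were optimised at B3LYP-D3(BJ)/def2-SVP, in the gas phase; every other level is a single point on those structures. Two questions are open. How high is the barrier at each level? How far does each of the others stand from the geometry's own level?

Now the energies: barriers are counted from the separated molecules; unless something else is named they are given in electronic energy, in the gas phase, at B3LYP-D3(BJ)/def2-SVP. The starting figure for the step is a barrier of 3.7 kcal/mol in electronic energy above the separated molecules at B3LYP-D3(BJ)/def2-SVP in the gas phase. Staying with the same name of functional, the first single point yields a barrier of 3.6 kcal/mol in electronic energy above the separated molecules at B3LYP-D3(BJ)/6-31G(d)//B3LYP-D3(BJ)/def2-SVP in the gas phase. The next basis set yields a barrier of 6.8 kcal/mol in electronic energy above the separated molecules at B3LYP-D3(BJ)/def2-TZVP//B3LYP-D3(BJ)/def2-SVP in the gas phase. Turning to another functional, the calculation arrives at a barrier of 9.0 kcal/mol in electronic energy above the separated molecules at M06-2X/def2-TZVP//B3LYP-D3(BJ)/def2-SVP in the gas phase. The last name of functional comes with two basis sets, and the first of them yields a barrier of 6.1 kcal/mol in electronic energy above the separated molecules at ωB97X-D/def2-SVP//B3LYP-D3(BJ)/def2-SVP in the gas phase. The second yields a barrier of 7.7 kcal/mol in electronic energy above the separated molecules at ωB97X-D/6-311+G(d,p)//B3LYP-D3(BJ)/def2-SVP in the gas phase.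

The reaction energies run through the levels in the same order. The step begins with a -83.6 kcal/mol reaction energy in electronic energy between the separate, relaxed molecules of the two sides at B3LYP-D3(BJ)/def2-SVP in the gas phase. Next comes a -82.0 kcal/mol reaction energy in electronic energy between the separate, relaxed molecules of the two sides at B3LYP-D3(BJ)/6-31G(d)//B3LYP-D3(BJ)/def2-SVP in the gas phase. Then stands a -75.0 kcal/mol reaction energy in electronic energy between the separate, relaxed molecules of the two sides at B3LYP-D3(BJ)/def2-TZVP//B3LYP-D3(BJ)/def2-SVP in the gas phase. The following entry is a -82.7 kcal/mol reaction energy in electronic energy between the separate, relaxed molecules of the two sides at M06-2X/def2-TZVP//B3LYP-D3(BJ)/def2-SVP in the gas phase. After it comes a -93.3 kcal/mol reaction energy in electronic energy between the separate, relaxed molecules of the two sides at ωB97X-D/def2-SVP//B3LYP-D3(BJ)/def2-SVP in the gas phase. The series closes with a -86.4 kcal/mol reaction energy in electronic energy between the separate, relaxed molecules of the two sides at ωB97X-D/6-311+G(d,p)//B3LYP-D3(BJ)/def2-SVP in the gas phase.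

How far, then, does each barrier stand from the geometry's own level? Taking the basis sets of that functional name, set against B3LYP-D3(BJ)/def2-SVP, B3LYP-D3(BJ)/6-31G(d)//B3LYP-D3(BJ)/def2-SVP moves the barrier, counted from the separated molecules, by 0.1 kcal/mol, which counts as about the same, both in electronic energy in the gas phase. For the next basis set, set against B3LYP-D3(BJ)/def2-SVP, B3LYP-D3(BJ)/def2-TZVP//B3LYP-D3(BJ)/def2-SVP raises the barrier, counted from the separated molecules, by 3.1 kcal/mol, both in electronic energy in the gas phase. With the second functional, set against B3LYP-D3(BJ)/def2-SVP, M06-2X/def2-TZVP//B3LYP-D3(BJ)/def2-SVP raises the barrier, counted from the separated molecules, by 5.3 kcal/mol, both in electronic energy in the gas phase. With the third, on its first basis set, set against B3LYP-D3(BJ)/def2-SVP, ωB97X-D/def2-SVP//B3LYP-D3(BJ)/def2-SVP raises the barrier, counted from the separated molecules, by 2.4 kcal/mol, both in electronic energy in the gas phase. On its second basis set, set against B3LYP-D3(BJ)/def2-SVP, ωB97X-D/6-311+G(d,p)//B3LYP-D3(BJ)/def2-SVP raises the barrier, counted from the separated molecules, by 4.0 kcal/mol, both in electronic energy in the gas phase.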